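What barrier does this ring closure have in two kinds of calculation on one set of geometries, and what do I allow for on a next step of its class?

Look at the groups on the reacting atoms in `C/[C:2]([CH:9]=[C:3]=N)=[CH:7]\N>>[H]/N=[C:3]1\[CH:9]=[C:2](C)[CH:7]1N`: C7 carries an amino group and one hydrogen, its neighbour C2 carries a methyl group, C9 carries one hydrogen, and C3 carries a nitrogen with one hydrogen on it. In this step a carbon-carbon bond forms, a carbon-carbon single bond becomes a double bond and two carbon-carbon double bonds become single bonds; the steps of its class, steps that start from one molecule, taken from a public data set and computed anew, all share this pattern of bonds between the same elements. The class takes in which changing bonds share an atom and leaves out all else in a structure; in size the members go up to 10 non-hydrogen atoms.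

The reactant is an open chain of four carbons with the amino group at one end, C7, and a ketenimine unit at the other, C3. Those two end carbons are the atoms that join, and C7-C3 forms as the new bond. C2-C7 drops to a single bond, C2-C9 rises to a double bond, and C9-C3 drops to a single bond. At the saddle point the reacting atoms form a ring of four atoms. The product carries a four-membered carbon ring: C7 is now a saturated ring carbon bearing the amino group and one hydrogen, C3 is a ring carbon with an exocyclic imine to the nitrogen, and C2 and C9 are the two ends of the ring's double bond, with the methyl group on C2.

Electronic energies in the gas phase, barriers from the minimum at the reactant end of the path; both levels on geometries from B3LYP-D3(BJ)/def2-SVP. This step's barrier is 28.1 kcal/mol at B3LYP-D3(BJ)/def2-SVP and 28.8 kcal/mol at ωB97M-V/def2-TZVP: it moves by +0.7 kcal/mol. Over 388 steps of the class, computed alike, that change has a median of +1.2 kcal/mol; its middle eight tenths run from -0.1 kcal/mol to +2.5 kcal/mol: this step lies inside that span. Here the allowance outweighs the class's median move, +1.2 kcal/mol; the barrier at ωB97M-V/def2-TZVP of a next step computed alike is estimated by its barrier at B3LYP-D3(BJ)/def2-SVP with the class's median added, give or take 1.3 kcal/mol: it held in eight of ten or more of these steps. If nothing is added, this step's barrier at B3LYP-D3(BJ)/def2-SVP is 0.7 kcal/mol off the one at ωB97M-V/def2-TZVP; with the median added the sum reads 29.3 kcal/mol and misses by 0.5 kcal/mol: within the allowance. This step belongs to the 388 steps counted.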